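In the alkyne `[CH:7]#[C:6]Br`, C6 carries the bromine and C7 carries a hydrogen. In its partner `C[B:9](C)[Cl:3]`, B9 carries two methyl groups and Cl3. The reaction as drawn is `Br[C:6]#[CH:7].C[B:9](C)[Cl:3]>>C[B:9](C)/[C:6](Br)=[CH:7]\[Cl:3]`. The step drawn here, read from left to right, is a haloboration of an alkyne, boron and the halogen adding to one side over four centres. In this step C6-B9 and C7-Cl3 form and B9-Cl3 breaks, while C6-C7 is triple in the reactant and double in the product.

How high is the barrier of this step? And how far does the quoted number move with the kind of energy, the level of theory and the medium? For the numbers below, unless something else is named, an energy here is an electronic energy at ωB97M-V/def2-TZVP on geometries from B3LYP-D3(BJ)/def2-SVP in the gas phase and a barrier is counted from the separated molecules. On that footing the saddle point has a barrier that comes to 20.1 kcal/mol above the separated molecules, in electronic energy at ωB97M-V/def2-TZVP//B3LYP-D3(BJ)/def2-SVP in the gas phase.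

Zero-point energy is the vibrational energy that a molecule retains even in its lowest quantum state. With this term included, the step has a barrier that comes to 21.1 kcal/mol above the separated molecules, in electronic energy with zero-point energy at ωB97M-V/def2-TZVP//B3LYP-D3(BJ)/def2-SVP in the gas phase. Enthalpy comes next, with a barrier that comes to 20.2 kcal/mol above the separated molecules, in enthalpy at ωB97M-V/def2-TZVP//B3LYP-D3(BJ)/def2-SVP in the gas phase. Turning to free energy, the step shows a barrier that comes to 32.8 kcal/mol above the separated molecules, in free energy (harmonic, 1 atm) at ωB97M-V/def2-TZVP//B3LYP-D3(BJ)/def2-SVP in the gas phase. The treatment of the low modes brings a barrier that comes to 32.6 kcal/mol above the separated molecules, in free energy (low modes after Grimme, 1 atm) at ωB97M-V/def2-TZVP//B3LYP-D3(BJ)/def2-SVP in the gas phase. A change of standard state brings a barrier that comes to 30.9 kcal/mol above the separated molecules, in free energy (harmonic, 1 M) at ωB97M-V/def2-TZVP//B3LYP-D3(BJ)/def2-SVP in the gas phase. With the low modes treated the same way at that standard state, the step has a barrier that comes to 30.7 kcal/mol above the separated molecules, in free energy (low modes after Grimme, 1 M) at ωB97M-V/def2-TZVP//B3LYP-D3(BJ)/def2-SVP in the gas phase. The free-energy shift can also be stated directly: going from electronic energy to free energy (harmonic, 1 M) at B3LYP-D3(BJ)/def2-SVP in the gas phase raises the barrier, counted from the separated molecules, by 10.8 kcal/mol.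

What happens when the geometries stay and the level changes? On the geometries optimised at B3LYP-D3(BJ)/def2-SVP, the saddle point's and those of the minima on both sides, the barrier in electronic energy above the separated molecules in the gas phase comes to 17.0 kcal/mol at B3LYP-D3(BJ)/def2-SVP, 23.1 kcal/mol at B3LYP/6-31G(d), 22.0 kcal/mol at M06-2X/def2-TZVP, 20.0 kcal/mol at ωB97X-D/def2-SVP and 20.1 kcal/mol at ωB97M-V/def2-TZVP. Read pairwise, with B3LYP-D3(BJ)/def2-SVP as the reference, B3LYP/6-31G(d)//B3LYP-D3(BJ)/def2-SVP gives a barrier, counted from the separated molecules, that is 6.1 kcal/mol higher, in electronic energy in the gas phase. In the next pair, with B3LYP-D3(BJ)/def2-SVP as the reference, M06-2X/def2-TZVP//B3LYP-D3(BJ)/def2-SVP gives a barrier, counted from the separated molecules, that is 5.0 kcal/mol higher, in electronic energy in the gas phase. In the third pair, with B3LYP-D3(BJ)/def2-SVP as the reference, ωB97X-D/def2-SVP//B3LYP-D3(BJ)/def2-SVP gives a barrier, counted from the separated molecules, that is 3.0 kcal/mol higher, in electronic energy in the gas phase.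

A continuum medium is the last setting to vary. For the first solvent, at B3LYP-D3(BJ)/def2-SVP, in electronic energy, a conductor-like polarizable continuum model of acetonitrile in place of the gas phase moves the barrier, counted from the separated molecules, by 0.6 kcal/mol: the two values count as about the same. With the other model of that solvent, at B3LYP-D3(BJ)/def2-SVP, in electronic energy, the SMD (solvation model based on density) continuum model of acetonitrile in place of the gas phase lowers the barrier, counted from the separated molecules, by 1.3 kcal/mol. For the second solvent, at B3LYP-D3(BJ)/def2-SVP, in electronic energy, a conductor-like polarizable continuum model of toluene in place of the gas phase moves the barrier, counted from the separated molecules, by 0.3 kcal/mol: the two values count as about the same. Its other model completes the series: at B3LYP-D3(BJ)/def2-SVP, in electronic energy, the SMD (solvation model based on density) continuum model of toluene in place of the gas phase moves the barrier, counted from the separated molecules, by 0.8 kcal/mol: the two values count as about the same.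

The path ends at `C[B:9](C)/[C:6](Br)=[CH:7]\[Cl:3]`, with the boron atom and bromine on C6, and chlorine and hydrogen on C7. The geometry's own level gives a -17.3 kcal/mol reaction energy between the minima at the two ends of the path, in electronic energy at B3LYP-D3(BJ)/def2-SVP in the gas phase. The step has a -15.5 kcal/mol reaction energy between the minima at the two ends of the path, in electronic energy at ωB97M-V/def2-TZVP//B3LYP-D3(BJ)/def2-SVP in the gas phase.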